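What stands on the reacting atoms of `COC/[C:4](C)=[S+:6]/[O-:1].FC(F)(F)[C:9]#[CH:5]>>COC[C@@:4]1(C)[S:6][O:1][CH:5]=[C:9]1C(F)(F)F`? C4 carries a methyl group, a methoxymethyl group and a double bond to S6, and S6 carries O1, with a positive formal charge on S6 and a negative one on O1. C9 carries the trifluoromethyl group, C5 carries a hydrogen atom, and a triple bond joins the two.

The step drawn here, read from left to right, is a 1,3-dipolar cycloaddition of a sulfine (a thiocarbonyl oxide) to an alkyne.

The drawn product demands two new bonds: C4-C9 forms and O1-C5 forms. C4-S6 drops to a single bond and C9-C5 drops to a double bond, so a five-membered ring closes.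

What might one guess from these structures alone? The forecaster reasoned that the trifluoromethyl group would lower the acceptor orbital of the alkyne, and that this would ease the climb. It reasoned that building the quaternary centre at C4 and bending the alkyne should add some cost. The forecaster argued that the alkyne's pi bond and the weak carbon-sulfur pi interaction should give way to two new single bonds and release energy. It expected the weak sulfur-oxygen single bond of the ring to temper that gain.

A barrier means nothing until its terms are settled: barriers are counted from the separated molecules; unless something else is named they are given in electronic energy, in the gas phase, at ωB97M-V/def2-TZVP//B3LYP-D3(BJ)/def2-SVP.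

How high is the saddle point, then? The calculation gives a 19.5 kcal/mol barrier in electronic energy above the separated molecules at ωB97M-V/def2-TZVP//B3LYP-D3(BJ)/def2-SVP in the gas phase. The blind forecast of 15.0 kcal/mol for the barrier in electronic energy above the separated molecules at ωB97M-V/def2-TZVP//B3LYP-D3(BJ)/def2-SVP in the gas phase came out 4.5 kcal/mol too low.

What do the vibrations do to that figure? With zero-point energy included, the answer is a 20.7 kcal/mol barrier in electronic energy with zero-point energy above the separated molecules at ωB97M-V/def2-TZVP//B3LYP-D3(BJ)/def2-SVP in the gas phase. Enthalpy comes next, with a 20.1 kcal/mol barrier in enthalpy above the separated molecules at ωB97M-V/def2-TZVP//B3LYP-D3(BJ)/def2-SVP in the gas phase. Free energy is a separate question, and the harmonic treatment answers it with a 33.7 kcal/mol barrier in free energy (harmonic, 1 atm) above the separated molecules at ωB97M-V/def2-TZVP//B3LYP-D3(BJ)/def2-SVP in the gas phase.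

The harmonic picture is itself a choice. The treatment of low modes after Grimme places the entropy of each vibration between that of a harmonic oscillator and that of a free rotor, closer to the rotor the softer the vibration, while zero-point energy and enthalpy stay harmonic. Under that treatment the saddle point stands at a 34.3 kcal/mol barrier in free energy (low modes after Grimme, 1 atm) above the separated molecules at ωB97M-V/def2-TZVP//B3LYP-D3(BJ)/def2-SVP in the gas phase.

The standard state is one further choice of this kind. Its other setting brings a 31.8 kcal/mol barrier in free energy (harmonic, 1 M) above the separated molecules at ωB97M-V/def2-TZVP//B3LYP-D3(BJ)/def2-SVP in the gas phase. With the low modes handled as above, that setting brings a 32.4 kcal/mol barrier in free energy (low modes after Grimme, 1 M) above the separated molecules at ωB97M-V/def2-TZVP//B3LYP-D3(BJ)/def2-SVP in the gas phase.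

Does the number depend on the method, with the geometries left alone? Here the barrier in electronic energy above the separated molecules in the gas phase, always with the saddle point and the minima on both sides as optimised at B3LYP-D3(BJ)/def2-SVP, comes to 8.2 kcal/mol at B3LYP-D3(BJ)/def2-SVP, 18.3 kcal/mol at B3LYP-D3(BJ)/def2-TZVP, 16.7 kcal/mol at ωB97X-D/6-311+G(d,p), 13.1 kcal/mol at ωB97X-D/def2-SVP and 19.5 kcal/mol at ωB97M-V/def2-TZVP.

How far does each lie from the geometry's own level? Set against B3LYP-D3(BJ)/def2-SVP, B3LYP-D3(BJ)/def2-TZVP//B3LYP-D3(BJ)/def2-SVP raises the barrier, counted from the separated molecules, by 10.1 kcal/mol, both in electronic energy in the gas phase. Next, set against B3LYP-D3(BJ)/def2-SVP, ωB97X-D/6-311+G(d,p)//B3LYP-D3(BJ)/def2-SVP raises the barrier, counted from the separated molecules, by 8.5 kcal/mol, both in electronic energy in the gas phase. Finally, set against B3LYP-D3(BJ)/def2-SVP, ωB97X-D/def2-SVP//B3LYP-D3(BJ)/def2-SVP raises the barrier, counted from the separated molecules, by 4.8 kcal/mol, both in electronic energy in the gas phase.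

And where does the step lead? The path ends with a -49.1 kcal/mol reaction energy in electronic energy between the minima at the two ends of the path at ωB97M-V/def2-TZVP//B3LYP-D3(BJ)/def2-SVP in the gas phase. The same path also shows a -59.2 kcal/mol reaction energy in electronic energy between the minima at the two ends of the path at B3LYP-D3(BJ)/def2-SVP in the gas phase. The two sides as separate molecules show a -58.0 kcal/mol reaction energy in electronic energy between the separate, relaxed molecules of the two sides at ωB97M-V/def2-TZVP//B3LYP-D3(BJ)/def2-SVP in the gas phase. The blind forecast of -45.0 kcal/mol for the reaction energy in electronic energy between the separate, relaxed molecules of the two sides at ωB97M-V/def2-TZVP//B3LYP-D3(BJ)/def2-SVP in the gas phase came out 13.0 kcal/mol too high.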